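`C[Si](C)(C)C[C:3]([CH:6]=[CH2:5])=[N+:2]=[N-:8]`

Question: which bonds have to be made and broken at C3, C5, C6, N2 and N8 in `C[Si](C)(C)C[C:3]([CH:6]=[CH2:5])=[N+:2]=[N-:8]>>C[Si](C)(C)C[C:3]1=[CH:6][CH2:5][N:8]=[N:2]1`?

As drawn, from left to right, this step is a 1,5-electrocyclisation of a vinyldiazo compound to a 3H-pyrazole.

The one bond to be made is C5-N8, between the terminal carbon of the vinyl group and the terminal nitrogen of the diazo group. No pair of atoms loses its bond outright; the remaining changes in the drawing are changes of order between atoms that are bonded on both sides. C5-C6 drops to a single bond. C6-C3 rises to a double bond. C3-N2 drops to a single bond.

The reactant is an open-chain molecule whose five reacting atoms run in the sequence C5, C6, C3, N2, N8, with C5 and N8 at the two ends of that chain. The product is a neutral cyclic molecule: the new bond joins those two ends, so a five-membered ring of three carbons and two nitrogens closes. On the reactant side, the diazo group is drawn with a positive formal charge on N2 and a negative formal charge on N8; the product is drawn with neither charge. C5 is a methylene end in the reactant and the saturated ring carbon in the product. C6 bears one hydrogen. C3 bears a trimethylsilylmethyl group, whose methylene carbon links that atom to silicon.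

Geometries, harmonic frequencies and energies are all computed at B3LYP-D3(BJ)/def2-SVP in the gas phase; both reaction energies are taken between the reactant and the product, each at its lowest located minimum, the reactant side's energy being taken off the product side's; in this class one molecule becomes another; free energies are for ideal gases at 298.15 K, each species at 1 atm.

This step's reaction energy: -10.8 kcal/mol in electronic energy, -8.9 kcal/mol in free energy; the correction is +1.9 kcal/mol.

By itself the entropy term is +1.4 kcal/mol: no molecule is gained or lost, so little free motion is traded for vibration or back; the rest of the correction, +0.5 kcal/mol, is zero-point energy and thermal enthalpy.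

Whatever the class, over 14,077 computed steps in which one molecule becomes another, the largest with 26 non-hydrogen atoms, the median of the corrections is 0.0 kcal/mol and four in five fall between -1.7 kcal/mol and +2.8 kcal/mol; a step of an unknown class can go by its electronic reaction energy alone, give or take 2.8 kcal/mol.

In this class by itself 97 steps are counted: a median correction of +1.8 kcal/mol, with four in five from +1.0 kcal/mol to +2.4 kcal/mol; this step's own correction lies inside that range.

On a further step of the class the estimate of the reaction energy in free energy is its electronic reaction energy plus 1.8 kcal/mol, give or take 0.8 kcal/mol, that range's farthest reach from its median; both margins are on the correction between the two kinds of energy, neither on the level's own error.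

This step by the coarser rule: -10.8 kcal/mol unchanged, against -8.9 kcal/mol from the calculation, a gap of 1.9 kcal/mol, inside that rule's margin of 2.8 kcal/mol.

With the class's median instead, -10.8 kcal/mol plus 1.8 kcal/mol makes -9.0 kcal/mol, 0.1 kcal/mol away from the computed -8.9 kcal/mol, inside the class's margin of 0.8 kcal/mol; on this step the class's rule is the closer of the two. On the same geometries the more reliable ωB97M-V/def2-TZVP gives this step an electronic reaction energy of -18.3 kcal/mol.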